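Which bonds have to be made and broken in `N#CC[N:9]=[N+:6]=[N-:2].COB(OC)[C:7]#[CH:8]>>COB(OC)[c:7]1[n:2][n:6][n:9](CC#N)[cH:8]1`, and how far does the barrier of this step depend on the calculation behind it?

As drawn, from left to right, this step is a 1,3-dipolar cycloaddition of an azide to an alkyne.

Two bonds have to be made, N9-C8 and N2-C7, and no bond is drawn as broken outright. N9-N6 and N6-N2, drawn double in the azide, and C8-C7, drawn triple in the alkyne, end up as bonds of the new ring. Look at the azide: it is a chain of three nitrogen atoms. N9 carries the substituent, a methylene group bearing a cyano group; N6 in the middle has the formal positive charge, and N2 at the end has the formal negative charge. The alkyne is terminal: C8 carries a hydrogen, and C7 carries a boron atom with two methoxy groups on it. In the product, these five atoms make up a five-membered triazole ring, closed by the two new bonds; N9 bears the cyanomethyl substituent, C7 the boron and C8 its hydrogen.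

Geometries from B3LYP-D3(BJ)/def2-SVP; on them electronic energies in the gas phase, barriers from the complex of the two partners. -2.1 kcal/mol: by so much this step's barrier moves from M06-2X/def2-TZVP, 22.9 kcal/mol, to ωB97M-V/def2-TZVP, 20.8 kcal/mol. The moves of 93 steps computed alike in its class have the median -2.4 kcal/mol; the middle eight tenths reach from -2.8 kcal/mol to -1.9 kcal/mol: this step lies inside that span. The class's median added to the barrier at M06-2X/def2-TZVP estimates the barrier at ωB97M-V/def2-TZVP for a next step computed alike, 0.5 kcal/mol being the allowance: in eight of ten cases or more a counted step stayed within the allowance. With no median added, this step's two barriers, 22.9 kcal/mol and 20.8 kcal/mol, are 2.1 kcal/mol apart; adding the median gives 20.5 kcal/mol and leaves 0.3 kcal/mol: within the allowance. This step belongs to the 93 steps counted.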